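`Br/[C:1](=[CH:6]/[CH:8]=[CH2:3])[CH:7]=[CH2:9]`

Reading the drawing: bromine sits on C1, one of the inner carbons of an open chain, and the two chain ends next to the reacting positions, C3 and C9, are methylene carbons: `Br/[C:1](=[CH:6]/[CH:8]=[CH2:3])[CH:7]=[CH2:9]>>Br[C:1]1=[CH:7][CH2:9][CH2:3][CH:8]=[CH:6]1`. The step drawn here, read from left to right, is a 6 pi electrocyclic ring closure. The reactant is a bromotriene, a chain of six carbons with three double bonds. Walking along it, C9 is double-bonded to C7, C7 is singly bonded to C1, C1 is double-bonded to C6, C6 is singly bonded to C8, and C8 is double-bonded to C3. C1 carries the bromine and no hydrogen; C6, C7 and C8 each carry one hydrogen, and C3 and C9 each carry two. At the central double bond, between C1 and C6, the drawn geometry puts bromine and C8 on opposite sides, and C7 and C8 on the same side. One bond forms: C3-C9 closes between the two methylene ends. The other five changes are changes of order along the chain. C7-C9 drops to a single bond, C3-C8 drops to a single bond and C6-C1 drops to a single bond, while C1-C7 rises to a double bond and C8-C6 rises to a double bond. No hydrogen changes its carbon, and the carbon-bromine bond stays in place. The product is a bromocyclohexadiene, a six-membered carbon ring whose new link is the pair of neighbouring methylene groups C3 and C9, with bromine on C1, now a ring carbon double-bonded to C7. The geometries come from B3LYP-D3(BJ)/def2-SVP; the barriers, electronic energies in the gas phase, count from the reactant at its lowest located minimum. At M06-2X/def2-TZVP this step's barrier is 30.1 kcal/mol, at ωB97M-V/def2-TZVP 29.8 kcal/mol: a move by -0.3 kcal/mol. The class's own record, 171 steps computed alike: a median move of -0.4 kcal/mol, eight of ten from -1.0 kcal/mol to +0.2 kcal/mol: this step lies inside that span. A small median move, -0.4 kcal/mol: on a next step of this class computed alike allow for 0.6 kcal/mol around the barrier at M06-2X/def2-TZVP with the median added: so near the sum came to the barrier at ωB97M-V/def2-TZVP in eight of ten or more of these steps. On this step itself 30.1 kcal/mol with the median added gives 29.7 kcal/mol, 0.1 kcal/mol from the 29.8 kcal/mol at ωB97M-V/def2-TZVP: within that allowance.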